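`c1ccc(O[C:1]([CH2:4][CH2:3][CH:7]=[CH2:2])=[CH2:9])cc1`

Six carbon atoms make up the ring in which the bonds change: C1, C9, C2, C7, C3 and C4. In the starting material `c1ccc(O[C:1]([CH2:4][CH2:3][CH:7]=[CH2:2])=[CH2:9])cc1` they form an open chain. C9 is the methylene end of the double bond at C1, the carbon that also carries the phenoxy group. From C1 the chain runs through C4 and C3 to C7, and C7 holds the other double bond, to the methylene end C2.

For the step to happen, the two chain ends meet and C2-C9 forms. Across the ring, C3-C4 breaks. The double bonds move over by one place: C1-C9 drops to a single bond and C4-C1 rises to a double bond; C2-C7 drops to a single bond and C7-C3 rises to a double bond. The result, `c1ccc(O[C:1](=[CH2:4])[CH2:9][CH2:2][CH:7]=[CH2:3])cc1`, is the same compound as the one we began with, with the carbon atoms in swapped roles. At the saddle point the ring of six reacting atoms has the chair shape.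

What does a chemist want from the calculation here? How high is the climb to that chair, and how does the number depend on the level named beside it?

A word on conventions comes before any number: energies are given in electronic energy at B3LYP-D3(BJ)/def2-SVP in the gas phase, unless something else is named, and a barrier is counted from the reactant at its lowest located minimum. On the geometry's own footing the saddle point stands behind a 34.1 kcal/mol barrier in electronic energy above the reactant at its lowest located minimum at B3LYP-D3(BJ)/def2-SVP in the gas phase. The step closes with a 0.0 kcal/mol reaction energy in electronic energy between the separate, relaxed molecules of the two sides at B3LYP-D3(BJ)/def2-SVP in the gas phase.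

Next comes the same method with another basis set, as a single point on the same set of optimised structures, and it yields a 34.2 kcal/mol barrier in electronic energy above the reactant at its lowest located minimum at B3LYP-D3(BJ)/def2-TZVP//B3LYP-D3(BJ)/def2-SVP in the gas phase. Set against B3LYP-D3(BJ)/def2-SVP, B3LYP-D3(BJ)/def2-TZVP//B3LYP-D3(BJ)/def2-SVP moves the barrier, counted from the reactant at its lowest located minimum, by 0.1 kcal/mol, which counts as about the same, both in electronic energy in the gas phase.

The remaining level gives a 36.5 kcal/mol barrier in electronic energy above the reactant at its lowest located minimum at M06-2X/6-311+G(d,p)//B3LYP-D3(BJ)/def2-SVP in the gas phase. Set against B3LYP-D3(BJ)/def2-SVP, M06-2X/6-311+G(d,p)//B3LYP-D3(BJ)/def2-SVP raises the barrier, counted from the reactant at its lowest located minimum, by 2.4 kcal/mol, both in electronic energy in the gas phase.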